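What does this six-membered ring turn into, and how far can one computed number for it be carried over to a further step?

In `C[C@H:6]1[CH:1]=[CH:2][CH2:9][S@:5](=O)[O:8]1>>C/[CH:6]=[CH:1]\[CH:2]=[CH2:9].O=[S:5]=[O:8]`, the left side is a ring of C6, C1, C2, C9, S5 and O8. C6 carries a methyl group and a hydrogen and is bonded to the ring oxygen O8. Its neighbour C1 is an alkene carbon, double-bonded to C2. C9 is a methylene carbon lying between C2 and S5. S5 carries, besides O8 and C9, one further oxygen, doubly bonded and outside the ring.

The step drawn here, read from left to right, is a retro-hetero-Diels-Alder loss of sulfur dioxide from a sultine to a diene.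

On the right stand two molecules: the open-chain diene `[CH2:9]=[CH:2]/[CH:1]=[CH:6]\C`, with five carbons, and sulfur dioxide `O=[S:5]=[O:8]`. C9-S5 breaks, and C6-O8 breaks. No pair of atoms gets a bond it lacked on the left. C9-C2 rises to a double bond, C1-C6 rises to a double bond, and C2-C1 drops to a single bond. O8-S5 rises to a double bond.

By reaction energy is meant the difference between the separate, relaxed molecules of the two sides; one set of geometries, optimised at B3LYP-D3(BJ)/def2-SVP, serves both levels; the comparison is of electronic energies in the gas phase. This step's reaction energy is 15.7 kcal/mol at B3LYP-D3(BJ)/def2-SVP and 11.2 kcal/mol at ωB97M-V/def2-TZVP; that is a shift of -4.5 kcal/mol. For this class (326 counted steps), the same change of level shifts the reaction energy by -5.8 kcal/mol in the median, by -6.9 kcal/mol to -4.1 kcal/mol in eight of ten; this step is among those counted and lies inside that span. On a further step of the class, take 5.8 kcal/mol off its reaction energy at B3LYP-D3(BJ)/def2-SVP to estimate the one at ωB97M-V/def2-TZVP; 1.7 kcal/mol is the margin, that span's farthest reach from its median; the margin tells how well the one level can stand in for the other in this class, not how accurate either is. Worked on this step, 15.7 kcal/mol less 5.8 kcal/mol makes 9.9 kcal/mol, where ωB97M-V/def2-TZVP gives 11.2 kcal/mol, 1.3 kcal/mol away, inside the margin.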